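The alkene `[CH2:1]=[C:2](C)C` carries two methyl groups on C2, while its other alkene carbon, C1, is an unsubstituted methylene end. The partner `N#C[CH:4]=O` is an aldehyde whose carbonyl carbon C4 bears a cyano group, the carbonyl oxygen and the hydrogen H4. In the product `C[CH:2](C)[CH2:1][C:4](=O)C#N` the acyl carbon is attached to C1, and the former H4 sits on C2.

Which bonds have to change? C1-C4 forms and C2-H4 forms. C4-H4 breaks. C2-C1 drops to a single bond. The reacting atoms C1, C2, H4 and C4 make up a ring of four atoms at the transition state.

What would one expect from these structures alone? The forecaster reasoned that the cyano group and the carbonyl oxygen make C4 strongly electrophilic. It reasoned that the two methyl groups make C1 the nucleophilic end and would support positive charge on C2. The path should therefore open with attack of C1 on C4, and the hydrogen was expected to leave C4 as a hydride only afterwards. The forecaster pictured a transition state with the carbon-carbon bond advanced and the hydrogen transfer just starting, which it judged to be central in overall progress. Because the two events would be separated in sequence, the forecaster expected a charge-separated stretch and a path in two stages. On the barrier, the forecaster argued that a four-centre addition should be costly, and that polarisation and a weakened aldehyde carbon-hydrogen bond should bring the cost down only in part.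

Two conventions are needed for what comes next. On energies, barriers are counted from the complex of the two partners; unless something else is named they are given in electronic energy, in the gas phase, at B3LYP-D3(BJ)/def2-SVP. On bonding, by bond order is meant the Wiberg bond order in the IAO basis.

Where do the atoms stand near the reactant end? The things to look at are the distance between the two carbon atoms that are to be joined and the state of the aldehyde hydrogen: 5% into the stretch of the path in which the bonds change, the electronic energy at B3LYP-D3(BJ)/def2-SVP in the gas phase stands at 17.8 kcal/mol above the complex of the two partners; C2-H4 is 2.25 Å long (bond order 0.00), C1-C4 is 2.25 Å long (0.17), C4-H4 is 1.11 Å long (0.87).

Where does the top of the path lie? In the calculation, the transition state comes at 57% of the stretch of the path in which the bonds change. With regard to its position, the blind forecast that the transition state would be central does not hold: judged by how far the bond changes have come, the transition state is early.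

How do the bonds stand relative to one another at that top? The computed bond orders say that at the transition state, C1-C4 is further along than C2-H4, and at the transition state, C4-H4 is less advanced than C1-C4.

In what sequence do the bonds change? The blind forecast that C1-C4 would change before C4-H4 along the path holds: along the path C1-C4 changes before C4-H4. For the other new bond, along the path C1-C4 changes before C2-H4. As to the shape of the path, the blind forecast that the path would run in two stages does not hold: along the path the bonds change in one stage.

What does the product end look like? The hydrogen is now to be sought at C2, and the acyl carbon at C1: 98% into the stretch of the path in which the bonds change, the electronic energy at B3LYP-D3(BJ)/def2-SVP in the gas phase stands at 0.6 kcal/mol above the complex of the two partners; C2-H4 is 1.11 Å long (bond order 0.86), C1-C4 is 1.52 Å long (0.96), C4-H4 is 1.86 Å long (0.05).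

How high is the climb? The path's own top corresponds to a 45.3 kcal/mol barrier in electronic energy above the complex of the two partners at B3LYP-D3(BJ)/def2-SVP in the gas phase. A second energy evaluation on the same geometries yields a 45.7 kcal/mol barrier in electronic energy above the complex of the two partners at ωB97M-V/def2-TZVP//B3LYP-D3(BJ)/def2-SVP in the gas phase. On this height, the blind forecast of 38.0 kcal/mol for the barrier in electronic energy above the complex of the two partners at B3LYP-D3(BJ)/def2-SVP in the gas phase was 7.3 kcal/mol too low.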